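`C[C:4]1=[CH:6][C:7](=O)[C@:2]1(C)c1ccncc1`

Right, structures first. The ring carbon C2 carries a methyl group and a pyridine ring, and it sits next to the carbonyl carbon C7. Its other ring neighbour, C4, carries a methyl group of its own and holds a double bond to C6, which bears a hydrogen. These four carbons make a four-membered ring.

Here is the step as drawn: `C[C:4]1=[CH:6][C:7](=O)[C@:2]1(C)c1ccncc1>>C/[C:4]([CH:6]=[C:7]=O)=[C:2](/C)c1ccncc1`. The step drawn here, read from left to right, is an electrocyclic ring opening of a cyclobutenone to a vinylketene.

I go through the bonds one at a time. C7-C2 breaks. C7-C6 rises to a double bond. C4-C2 rises to a double bond. C6-C4 drops to a single bond. The ring is gone, and C7 ends with double bonds to C6 and to oxygen.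

Now I fix the geometry. The saddle point and the minima on both sides were optimised at B3LYP-D3(BJ)/def2-SVP, and every other level here is a single point on those geometries. I have three open questions. How high is the barrier at that level? What do the other levels give for this same saddle point? Where do the two ends of the path lie relative to each other?

What follows is electronic energy at B3LYP-D3(BJ)/def2-SVP in the gas phase wherever nothing else is named, with each barrier counted from the minimum at the reactant end of the path. For this step I write down a barrier in electronic energy above the minimum at the reactant end of the path at B3LYP-D3(BJ)/def2-SVP in the gas phase that comes to 24.7 kcal/mol. I move on to the single points. The first one brings a barrier in electronic energy above the minimum at the reactant end of the path at M06-2X/6-31G(d)//B3LYP-D3(BJ)/def2-SVP in the gas phase that comes to 28.9 kcal/mol. The second one brings a barrier in electronic energy above the minimum at the reactant end of the path at ωB97M-V/def2-TZVP//B3LYP-D3(BJ)/def2-SVP in the gas phase that comes to 29.4 kcal/mol.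

Now the two ends of the path, in the same order. I start with a reaction energy of -0.2 kcal/mol in electronic energy between the minima at the two ends of the path at B3LYP-D3(BJ)/def2-SVP in the gas phase. Next I note a reaction energy of 1.5 kcal/mol in electronic energy between the minima at the two ends of the path at M06-2X/6-31G(d)//B3LYP-D3(BJ)/def2-SVP in the gas phase. Then I note a reaction energy of 2.2 kcal/mol in electronic energy between the minima at the two ends of the path at ωB97M-V/def2-TZVP//B3LYP-D3(BJ)/def2-SVP in the gas phase.

I return to the saddle point and take each single point against the geometry's own level. Set against B3LYP-D3(BJ)/def2-SVP, M06-2X/6-31G(d)//B3LYP-D3(BJ)/def2-SVP raises the barrier, counted from the minimum at the reactant end of the path, by 4.2 kcal/mol, both in electronic energy in the gas phase. And the other single point? Set against B3LYP-D3(BJ)/def2-SVP, ωB97M-V/def2-TZVP//B3LYP-D3(BJ)/def2-SVP raises the barrier, counted from the minimum at the reactant end of the path, by 4.8 kcal/mol, both in electronic energy in the gas phase.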